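`[CH3:7][CH2:4][O:5][CH:6]=[O:3]`

Start with the ring of atoms in which the bonds change. At the saddle point the reacting atoms form a ring of six: H7, C7, C4, O5, C6 and O3. You can trace it in the labelled reactant `[CH3:7][CH2:4][O:5][CH:6]=[O:3]`. C7 is the methyl carbon that carries H7, C4 is the methylene carbon beside it, O5 is the ester oxygen, C6 is the formyl carbon, and O3 is the carbonyl oxygen.

What has to happen in this ring? Read the whole step: `[CH3:7][CH2:4][O:5][CH:6]=[O:3]>>[CH2:7]=[CH2:4].[O:5]=[CH:6][OH:3]`. H7-C7 breaks and H7-O3 forms, so the hydrogen passes from carbon to the carbonyl oxygen. C4-O5 breaks, and that cut separates the two products. C7-C4 rises to a double bond, which gives `C=C`. O5-C6 rises to a double bond and C6-O3 drops to a single bond, which gives `O=CO`. That makes six bonds that change, one along each edge of the ring.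

How high is the barrier, and how much does its value move when the level of theory changes? You need a convention before any energy is named: barriers are counted from the reactant at its lowest located minimum; unless something else is named they are given in electronic energy, in the gas phase, at B3LYP-D3(BJ)/def2-SVP. The geometries come from that level, and every other level is a single point on them.

At the geometry's own level the calculation gives a 49.5 kcal/mol barrier in electronic energy above the reactant at its lowest located minimum at B3LYP-D3(BJ)/def2-SVP in the gas phase. The two sides are separated by a reaction energy of 23.3 kcal/mol in electronic energy between the separate, relaxed molecules of the two sides at B3LYP-D3(BJ)/def2-SVP in the gas phase.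

Now keep the basis set and exchange the functional. What does the next hybrid give? The calculation gives a 51.5 kcal/mol barrier in electronic energy above the reactant at its lowest located minimum at PBE0-D3(BJ)/def2-SVP//B3LYP-D3(BJ)/def2-SVP in the gas phase, and going from B3LYP-D3(BJ)/def2-SVP to PBE0-D3(BJ)/def2-SVP//B3LYP-D3(BJ)/def2-SVP, in electronic energy in the gas phase, raises the barrier, counted from the reactant at its lowest located minimum, by 2.0 kcal/mol.

Next come the two range-separated functionals. For one of them, going from B3LYP-D3(BJ)/def2-SVP to ωB97X-D/def2-SVP//B3LYP-D3(BJ)/def2-SVP, in electronic energy in the gas phase, raises the barrier, counted from the reactant at its lowest located minimum, by 4.6 kcal/mol. The other yields a 54.1 kcal/mol barrier in electronic energy above the reactant at its lowest located minimum at ωB97M-V/def2-SVP//B3LYP-D3(BJ)/def2-SVP in the gas phase.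

One level remains, and there both the functional and the basis set are different. What do you get? The calculation gives a 55.8 kcal/mol barrier in electronic energy above the reactant at its lowest located minimum at M06-2X/6-311+G(d,p)//B3LYP-D3(BJ)/def2-SVP in the gas phase. Against the starting level, going from B3LYP-D3(BJ)/def2-SVP to M06-2X/6-311+G(d,p)//B3LYP-D3(BJ)/def2-SVP, in electronic energy in the gas phase, raises the barrier, counted from the reactant at its lowest located minimum, by 6.3 kcal/mol. And the reaction energy there? The calculation gives a reaction energy of 21.2 kcal/mol in electronic energy between the separate, relaxed molecules of the two sides at M06-2X/6-311+G(d,p)//B3LYP-D3(BJ)/def2-SVP in the gas phase.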